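Two bonds have to be made and two broken in `COC(=O)[c:5]1nc[cH:3][n:2][n:6]1.CC(C)[C:9]#[CH:4]>>COC(=O)[c:5]1nc[cH:3][c:9](C(C)C)[cH:4]1.[N:2]#[N:6]`: C5-C4 and C3-C9 form, and C5-N6 and N2-C3 break. As drawn, from left to right, this step is a Diels-Alder reaction of a triazine or pyridazine with an alkyne in which dinitrogen leaves in the same kinetic step. From the saddle point the path followed at this level leads down to the aromatic ring and dinitrogen and passes the bicyclic adduct's geometry without stopping at a minimum. The triazine `COC(=O)[c:5]1nc[cH:3][n:2][n:6]1` is a six-membered ring of three nitrogen and three carbon atoms. N6 and N2 are bonded to each other within it, with C5 attached to N6 and C3 attached to N2. On the other side of the ring, the third nitrogen and the remaining ring carbon lie between C5 and C3. C5 carries the methyl ester group, and C3 carries a hydrogen. The alkyne `[CH:4]#[C:9]C(C)C` holds its triple bond between C4 and C9: C4 is the terminal carbon, with one hydrogen, and C9 carries the isopropyl group. C5-C4 joins the ester-bearing ring carbon to the hydrogen-bearing end of the alkyne, and C3-C9 joins the hydrogen-bearing ring carbon to the isopropyl-bearing end. The loss of C5-N6 and N2-C3 frees N6 and N2 from the ring, and these two atoms depart as `[N:2]#[N:6]`, in which they share a triple bond. The new six-membered ring of `COC(=O)[c:5]1[cH:4][c:9](C(C)C)[cH:3]cn1` is a pyridine, with C4 and C9 in the places of N6 and N2, the C4-C9 triple bond now an aromatic ring bond, and C4 and C9 each bonded to a former ring carbon of the triazine. In this class two molecules meet at the saddle point; level, geometries and harmonic frequencies: B3LYP-D3(BJ)/def2-SVP; ideal gases, 298.15 K, 1 atm each; barriers count from the separated molecules. From electronic to Gibbs free energy a barrier adds three changes: zero-point energy, thermal enthalpy, and entropy times minus the temperature. This step's barrier goes from 17.1 kcal/mol in electronic energy to 31.3 kcal/mol in free energy: by +14.2 kcal/mol. Two molecules become one unit at the saddle point, so free motion turns into vibration: the entropy term alone comes to +13.9 kcal/mol. Over 296 counted steps of the class: a median correction of +14.1 kcal/mol, +12.9 kcal/mol to +15.4 kcal/mol for four in five; this step's correction lies inside that range. Once 14.1 kcal/mol was added, the electronic barrier came within the margin, 1.3 kcal/mol, of the barrier in free energy in at least four of five counted steps; estimate a further step likewise. Here: 17.1 kcal/mol plus 14.1 kcal/mol makes 31.2 kcal/mol, against 31.3 kcal/mol computed: 0.1 kcal/mol apart, inside the margin.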